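How high is the barrier in this step? Start from the drawing, and read the atoms around each centre before you reach for any estimate: `[Pd+:5]([c:3]1nc2n(c1/C=N/N=C(N)N)c(c(s2)C)C)(<-[OH:4][B-:1]1(OCCO1)[c:6]1ccc(cc1)F)<-[P:2](C1CCCCC1)(C1CCCCC1)C1CCCCC1>>[Pd:5]([c:6]1ccc(cc1)F)(<-[OH:4][B:1]1OCCO1)(<-[P:2](C1CCCCC1)(C1CCCCC1)C1CCCCC1)[c:3]1nc2sc(c(n2c1/C=N/N=C(N)N)C)C`. The step is the transmetalation of an aryl boronate to palladium. The drawing puts a positive charge on Pd5 and a negative charge on B1, and both charges are gone in the end form. The coordinates and energies stem from a neural network potential named OrbMol v2. Pd5 carries tricyclohexylphosphine through P2. C3 belongs to a fused pair of rings, an imidazole and a thiazole, with two methyl groups on the thiazole side and a hydrazone chain ending in a guanidine on the carbon beside C3. O4 is a hydroxyl oxygen held by both Pd5 and B1. At the start C6 is bound to B1 and already reaches the fourth site on Pd5. C6 opens a phenyl ring with fluorine at the para position, and B1 also carries the two oxygens of a glycol ring. Pd5-C6 forms and C6-B1 breaks.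

The forecaster saw this drawing alone and took the palladium centre for a cationic, T-shaped one, its fourth site only loosely filled by C6. It judged that O4, sitting opposite the strongly donating C3, held on through a long, weak bond, while the phosphine pushed the aryl group against the metal. It pictured the event as a slide of electron density from the C6-B1 bond onto the electrophilic metal, with boron flattening and its glycol oxygens easing the change. The para fluorine, it thought, took a little from the carbon's donor power, yet the borate charge kept that carbon a good donor. Because the ring through Pd5, O4, B1 and C6 was preorganised and C6 already touched the metal, it looked for a modest barrier, paid for by stretching the bond to boron and by crowding between the phosphine and the substituted heteroaryl group. It placed the saddle point early to central, with the forming bond only slightly longer than a finished one and the bond to boron partly stretched. For the product it weighed the lost charge separation and a true metal-carbon bond against aryl opposite phosphine and a weakly held boron ester, and it predicted moderate exothermicity.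

Now hold that forecast against the calculation. The potential imitates ωB97M-V with def2-TZVPD. Its path runs between the two minima of the drawing. Gas-phase electronic energy is meant, counted from the starting minimum. The path crosses a saddle point 12.5 kcal/mol above the start. The path was traced from a single initial conformer. On the barrier the forecaster said 11.0 kcal/mol, which is 1.5 kcal/mol too low. The end lies 2.5 kcal/mol above the start, and the profile also gives a barrier of 10.0 kcal/mol for the way back. The forecast of -9.0 kcal/mol for end minus start lay 11.5 kcal/mol too low.

Now turn to the geometry. At the top of the barrier C6 stands opposite P2, and O4 opposite C3. Pd5-C6 runs from 2.35 Å through 2.13 Å at the top of the barrier to 2.04 Å. The guess for the forming bond at the transition state, 2.29 Å, was 0.16 Å too long. C6-B1 is 1.64 Å in the starting form and 2.03 Å at the top of the barrier. On the breaking bond at the saddle point the forecaster gave 1.89 Å, which is 0.14 Å too short. The remaining neighbours finish the picture. Pd5-P2 is 2.28 Å in the starting form, 2.34 Å at the top of the barrier and 2.41 Å in the final form. In the starting form Pd5-O4 is 2.14 Å, at the top of the barrier 2.17 Å. In the starting form the total of the angles between the oxygens at B1 is 324°, at the top of the barrier 342°, in the final form 360°. The angle C3-Pd5-O4 moves from 170° in the starting form to 169° at the top of the barrier and to 171° in the final form. The remaining steps of the cycle were left out.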